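The bonds to be made and broken can be read from `C[C:4]#[CH:9].Fc1c(F)c(F)c([S:6][OH:7])c(F)c1F>>C/[CH:4]=[CH:9]/[S@:6](c1c(F)c(F)c(F)c(F)c1F)=[O:7]`: C4-H7 and C9-S6 form, and O7-H7 breaks. As drawn, from left to right, this step is a syn addition of a sulfenic acid to an alkyne over five centres, giving the vinyl sulfoxide. In the drawn structures, C4 carries the methyl group and C9 is the alkyne carbon that bears a hydrogen of its own. S6 is bonded to the fluorinated ring and to O7, and H7 is attached to O7. In the product S6 keeps both of these neighbours and gains C9, while H7 has moved across to C4. Both new bonds end on the two carbons of the alkyne, one on each.

How high is the saddle point that connects these ends? Is that height one number, or does it depend on the kind of energy quoted? In which direction does each term move it?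

For a first answer, energies are given in electronic energy at ωB97M-V/def2-TZVP//B3LYP-D3(BJ)/def2-SVP in the gas phase and a barrier is counted from the separated molecules, unless something else is named. On that footing the calculation gives a 20.3 kcal/mol barrier at ωB97M-V/def2-TZVP//B3LYP-D3(BJ)/def2-SVP in the gas phase, in electronic energy, above the separated molecules. Electronic energy is the bare starting point of the series, and the terms come in one at a time. Zero-point energy is the vibrational energy that a molecule keeps even at absolute zero. The saddle point then carries an 18.8 kcal/mol barrier at ωB97M-V/def2-TZVP//B3LYP-D3(BJ)/def2-SVP in the gas phase, in electronic energy with zero-point energy, above the separated molecules. Going from electronic energy to electronic energy with zero-point energy at B3LYP-D3(BJ)/def2-SVP in the gas phase lowers the barrier, counted from the separated molecules, by 1.5 kcal/mol.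

Enthalpy comes next in the series. Here the calculation arrives at an 18.2 kcal/mol barrier at ωB97M-V/def2-TZVP//B3LYP-D3(BJ)/def2-SVP in the gas phase, in enthalpy, above the separated molecules. Going from electronic energy to enthalpy at B3LYP-D3(BJ)/def2-SVP in the gas phase lowers the barrier, counted from the separated molecules, by 2.1 kcal/mol.

Does free energy move the barrier in the same direction? Going from electronic energy to free energy (harmonic, 1 atm) at B3LYP-D3(BJ)/def2-SVP in the gas phase raises the barrier, counted from the separated molecules, by 9.5 kcal/mol. The quoted height becomes a 29.8 kcal/mol barrier at ωB97M-V/def2-TZVP//B3LYP-D3(BJ)/def2-SVP in the gas phase, in free energy (harmonic, 1 atm), above the separated molecules. The low modes can be handled in a second way. That treatment brings a 30.6 kcal/mol barrier at ωB97M-V/def2-TZVP//B3LYP-D3(BJ)/def2-SVP in the gas phase, in free energy (low modes after Grimme, 1 atm), above the separated molecules. A change of standard state is the last variation: the harmonic treatment comes to a 27.9 kcal/mol barrier at ωB97M-V/def2-TZVP//B3LYP-D3(BJ)/def2-SVP in the gas phase, in free energy (harmonic, 1 M), above the separated molecules, and the treatment after Grimme to a 28.7 kcal/mol barrier at ωB97M-V/def2-TZVP//B3LYP-D3(BJ)/def2-SVP in the gas phase, in free energy (low modes after Grimme, 1 M), above the separated molecules.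

All of these figures describe one saddle point, and the structure itself stays the same from one to the next. What differs between them is the kind of energy quoted.

Where does the step lead? The calculation finds a reaction energy of -18.7 kcal/mol at ωB97M-V/def2-TZVP//B3LYP-D3(BJ)/def2-SVP in the gas phase, in electronic energy, between the minima at the two ends of the path. The path also has a reaction energy of -12.2 kcal/mol at B3LYP-D3(BJ)/def2-SVP in the gas phase, in electronic energy, between the minima at the two ends of the path.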